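In `FC(F)(F)C[C:5](CC(F)(F)F)=[O+:9][O-:2].N#CCC[NH2:6]>>N#CCC[NH:6][C:5](CC(F)(F)F)(CC(F)(F)F)[O:9][OH:2]`, C5 carries two methylene groups, each capped by a trifluoromethyl group, and is drawn double-bonded to O9, which bears a formal positive charge and holds the terminal O2 with its formal negative charge. The step drawn here, read from left to right, is an addition of an N-H bond across a carbonyl oxide. Of the two molecules, partner A is `[O-:2][O+:9]=[C:5](CC(F)(F)F)CC(F)(F)F`, which bears O2, C5 and O9, and partner B is `N#CCC[NH2:6]`, which bears H6 and N6. N6 carries H6, a second hydrogen and a chain of two methylene groups that ends in the cyano group. The drawing fixes the bond changes. C5-N6 forms, O2-H6 forms and N6-H6 breaks, so H6 passes from N6 to O2, and C5-O9 drops to a single bond. Throughout, charges are IAO charges and bond orders are Wiberg bond orders in the IAO basis, at B3LYP-D3(BJ)/def2-SVP. Three questions stay open. How far has each bond come at the saddle point? Which partner gives electrons? What does the climb cost, and where does the step end?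

The optimised saddle point has 2.07 Å for C5-N6 and 1.79 Å for O2-H6 and 1.05 Å for N6-H6 at the transition state. The reactant end of the path has an N6-H6 distance of 1.03 Å at the reactant end of the path. The product end has a C5-N6 distance of 1.46 Å at the product end of the path and an O2-H6 distance of 0.98 Å. Turning to bond orders, C5-N6 stands at 37% of its change in bond order at the transition state, while O2-H6 stands at 10% of its change in bond order. For the bond that breaks, N6-H6 stands at 11% of its change in bond order. At the transition state, C5-N6 is further along than O2-H6, and N6-H6 and O2-H6 are about equally far along at the transition state. The drawn double bond between C5 and O9 shows a bond order of 1.35 for C5-O9 at the transition state. On average the three forming and breaking bonds stand at 19% of their change in bond order, and the saddle point is early.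

Which partner gives electrons at this point? Partner B has given up 0.23 e of charge at the transition state, and partner A has taken up 0.23 e of charge at the transition state. Along the path one finds N6 with a charge of -0.56 e at the reactant end of the path, then N6 with a charge of -0.43 e at the transition state. On the orbital side, the gap from the HOMO of partner B to the LUMO of partner A at B3LYP-D3(BJ)/def2-SVP, 4.1 eV, is smaller than the gap from the HOMO of partner A to the LUMO of partner B at B3LYP-D3(BJ)/def2-SVP, 7.5 eV.

The energies come next. Unless something else is named, an energy here is an enthalpy at ωB97M-V/def2-TZVP on geometries from B3LYP-D3(BJ)/def2-SVP in the gas phase and a barrier is counted from the separated molecules. What does it cost to bend each partner into its shape at the saddle point? The electronic distortion energy of partner B at B3LYP-D3(BJ)/def2-SVP in the gas phase, 1.4 kcal/mol, is smaller than that of partner A, 15.3 kcal/mol. Against this cost stands an electronic interaction energy of -26.8 kcal/mol between the two distorted partners at the transition state at B3LYP-D3(BJ)/def2-SVP in the gas phase. How high is the barrier? The calculation gives a -4.6 kcal/mol barrier in enthalpy above the separated molecules at ωB97M-V/def2-TZVP//B3LYP-D3(BJ)/def2-SVP in the gas phase. Beside it stands a 3.3 kcal/mol barrier in enthalpy above the complex of the two partners at ωB97M-V/def2-TZVP//B3LYP-D3(BJ)/def2-SVP in the gas phase. The minus sign means that the saddle point lies below the separated molecules, which first bind to a complex 7.9 kcal/mol below them. Where does the step end? It closes with a reaction energy of -44.4 kcal/mol in enthalpy between the separate, relaxed molecules of the two sides at ωB97M-V/def2-TZVP//B3LYP-D3(BJ)/def2-SVP in the gas phase.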